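In `C[C:4]#[N+:7][S-:5].C1CC[C:3](=[O:9])C1>>C[C:4]1=[N:7][S:5][C:3]2(CCCC2)[O:9]1`, two bonds have to be made, C4-O9 and S5-C3, and no pair of bonded atoms comes apart. The step drawn here, read from left to right, is a 1,3-dipolar cycloaddition of a nitrile sulfide to a carbonyl group. The left side holds two molecules. One is a chain of four heavy atoms: a methyl group on C4, C4 triple-bonded to N7, and N7 bonded to the terminal S5. N7 carries a formal positive charge and S5 a formal negative charge. The other molecule is cyclopentanone, a five-membered carbocycle without formal charges, whose ketone carbon C3 is double-bonded to O9. The right side holds a single molecule, also without formal charges. Its new five-membered ring contains C4, N7, S5, C3 and O9, and C3 is the spiro atom that this ring shares with the carbocycle of the ketone. The new bond C4-O9 joins the oxygen to the carbon that bears the methyl group, and the new bond S5-C3 joins the sulfur to the former carbonyl carbon. O9-C3 drops to a single bond. C4-N7 is a triple bond on the left and a double bond on the right. On the right, C3 bears both O9 and S5, and the methyl-bearing C4 is bonded to O9 and double-bonded to N7. For both reaction energies the reactant side's energy is taken off the product side's: a difference between the separate, relaxed molecules of the two sides; a single level serves throughout, B3LYP-D3(BJ)/def2-SVP in the gas phase, for geometries and harmonic frequencies too; the class is one in which two molecules become one. This step has an electronic reaction energy of -30.0 kcal/mol; with zero-point energy it stands at -26.3 kcal/mol: a correction of +3.7 kcal/mol. The correction is a change in zero-point energy, the energy that every vibration keeps even at absolute zero: one molecule made from two has more vibrations than the two had together. Across all classes, over 22,029 computed steps in which two molecules become one (none larger than 28 non-hydrogen atoms), the corrections have their median at +4.5 kcal/mol; +3.4 kcal/mol to +5.6 kcal/mol holds four in five; where no class is known, add 4.5 kcal/mol to the electronic reaction energy and keep a margin of 1.1 kcal/mol. That count is mostly of cycloadditions, though, and a whole class of any kind can lie outside its margin. +3.7 kcal/mol is the median correction of 63 counted steps of this one class; four in five of them lie from +3.1 kcal/mol to +4.6 kcal/mol; this step's own correction lies inside that range. To estimate the reaction energy with zero-point energy of a further step of this class, add 3.7 kcal/mol to its electronic reaction energy and allow 0.9 kcal/mol, that range's farthest reach from its median; the two margins come from how far the corrections scatter; the error of the level itself is in neither. Worked on this step, the rule by the count of molecules gives -25.5 kcal/mol; computed: -26.3 kcal/mol; 0.8 kcal/mol apart, inside the count's margin of 1.1 kcal/mol. The class's rule on this step: -30.0 kcal/mol plus 3.7 kcal/mol gives -26.3 kcal/mol, which is the computed value to the tenth; the nearer estimate is the class's.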